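The step under discussion is drawn as `CCC(=O)c1ccc(-[c:6]2[n:3][s:7][c:5](=O)[o:1]2)cc1>>CCC(=O)c1ccc([C:6]#[N+:3][S-:7])cc1.O=[C:5]=[O:1]`. C6 carries a benzene ring, and that ring bears a propanoyl group in the para position. C6 is also bonded to N3 and O1. C5 carries an exocyclic carbonyl oxygen and is bonded to both O1 and S7, and S7 in turn is bonded to N3. The reactant thus holds a five-membered ring of two carbon atoms, one oxygen, one nitrogen and one sulfur. Two ring bonds break as drawn, C6-O1 and S7-C5. On the right of the arrow, C5 and O1 leave within carbon dioxide, while the aryl group remains on C6. N3 and S7 remain bonded, with a formal positive charge on N3 and a formal negative charge on S7.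

As drawn, from left to right, this step is a loss of carbon dioxide from a 1,3,4-oxathiazol-2-one to a nitrile sulfide.

The saddle point and the minima on both sides were optimised at B3LYP-D3(BJ)/def2-SVP, and each other level discussed here is a single point on those geometries. How high is this saddle point above the reactant, and how far does that number differ from level to level? What size has the reaction energy at each level? The discussion concerns this one saddle point and nothing beyond it.

What follows is electronic energy at B3LYP-D3(BJ)/def2-SVP in the gas phase wherever nothing else is named, with each barrier counted from the reactant at its lowest located minimum. The calculation assigns this step a barrier in electronic energy above the reactant at its lowest located minimum at B3LYP-D3(BJ)/def2-SVP in the gas phase that comes to 34.4 kcal/mol. With another basis set, the computed step has a barrier in electronic energy above the reactant at its lowest located minimum at B3LYP-D3(BJ)/6-31G(d)//B3LYP-D3(BJ)/def2-SVP in the gas phase that comes to 34.9 kcal/mol. A single point with a different functional and basis set yields a barrier in electronic energy above the reactant at its lowest located minimum at M06-2X/def2-TZVP//B3LYP-D3(BJ)/def2-SVP in the gas phase that comes to 41.2 kcal/mol. The next single point gives the step a barrier in electronic energy above the reactant at its lowest located minimum at PBE0-D3(BJ)/def2-TZVP//B3LYP-D3(BJ)/def2-SVP in the gas phase that comes to 41.6 kcal/mol. The series closes with a barrier in electronic energy above the reactant at its lowest located minimum at ωB97X-D/6-311+G(d,p)//B3LYP-D3(BJ)/def2-SVP in the gas phase that comes to 39.0 kcal/mol.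

Now the reaction energies, taken through the levels in the same order. The calculation assigns the step a 14.3 kcal/mol reaction energy in electronic energy between the separate, relaxed molecules of the two sides at B3LYP-D3(BJ)/def2-SVP in the gas phase. The second entry in the series is a 15.0 kcal/mol reaction energy in electronic energy between the separate, relaxed molecules of the two sides at B3LYP-D3(BJ)/6-31G(d)//B3LYP-D3(BJ)/def2-SVP in the gas phase. The third is a 17.4 kcal/mol reaction energy in electronic energy between the separate, relaxed molecules of the two sides at M06-2X/def2-TZVP//B3LYP-D3(BJ)/def2-SVP in the gas phase. The fourth is a 20.9 kcal/mol reaction energy in electronic energy between the separate, relaxed molecules of the two sides at PBE0-D3(BJ)/def2-TZVP//B3LYP-D3(BJ)/def2-SVP in the gas phase. The series closes with a 14.8 kcal/mol reaction energy in electronic energy between the separate, relaxed molecules of the two sides at ωB97X-D/6-311+G(d,p)//B3LYP-D3(BJ)/def2-SVP in the gas phase.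

Each single point can now be set beside the level of the optimisation, again in the order used for the barriers. To begin, in electronic energy in the gas phase, the change from B3LYP-D3(BJ)/def2-SVP to B3LYP-D3(BJ)/6-31G(d)//B3LYP-D3(BJ)/def2-SVP moves the barrier, counted from the reactant at its lowest located minimum, by 0.5 kcal/mol, which counts as about the same. Next, in electronic energy in the gas phase, the change from B3LYP-D3(BJ)/def2-SVP to M06-2X/def2-TZVP//B3LYP-D3(BJ)/def2-SVP raises the barrier, counted from the reactant at its lowest located minimum, by 6.9 kcal/mol. Then, in electronic energy in the gas phase, the change from B3LYP-D3(BJ)/def2-SVP to PBE0-D3(BJ)/def2-TZVP//B3LYP-D3(BJ)/def2-SVP raises the barrier, counted from the reactant at its lowest located minimum, by 7.2 kcal/mol. Finally, in electronic energy in the gas phase, the change from B3LYP-D3(BJ)/def2-SVP to ωB97X-D/6-311+G(d,p)//B3LYP-D3(BJ)/def2-SVP raises the barrier, counted from the reactant at its lowest located minimum, by 4.7 kcal/mol.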